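`CCC[C:7](=[CH2:2])[C:6](C(=O)OC)=[N+:1]=[N-:4]`

The bond to be made is C2-N4 and the double bond to be given up is C2-C7, in this reaction: `CCC[C:7](=[CH2:2])[C:6](C(=O)OC)=[N+:1]=[N-:4]>>CCC[C:7]1=[C:6](C(=O)OC)[N:1]=[N:4][CH2:2]1`. As drawn, from left to right, this step is a 1,5-electrocyclisation of a vinyldiazo compound to a 3H-pyrazole.

The molecule on the left is an open chain. C6 carries the diazo group, with N1 bonded to C6 and N4 at the free end; as drawn, N1 has a formal plus charge and N4 a formal minus charge. C6 also holds a methyl ester group and is joined by a single bond to C7. C7 bears a propyl chain and is double-bonded to C2, a terminal methylene carbon with two hydrogens.

The molecule on the right is a neutral five-membered ring made up of C7, C6, N1, N4 and C2, and neither N1 nor N4 has a formal charge. C2-N4 is the new bond, and it closes the ring. C2-C7 drops to a single bond, which leaves C2 as the ring's methylene carbon, and C6-N1 also drops to a single bond. C7-C6 rises to a double bond, between the carbon with the propyl chain and the carbon with the ester group. Both sides have the same atoms, with none lost or gained, and the drawing marks no bond as breaking.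

Geometries, harmonic frequencies and energies are all computed at B3LYP-D3(BJ)/def2-SVP in the gas phase; in this class one molecule becomes another; a reaction energy here is the product side's energy less the reactant side's, taken between the reactant and the product, each at its lowest located minimum; free energies are for ideal gases at 298.15 K, each species at 1 atm. For this step the calculation gives a reaction energy of -4.4 kcal/mol in electronic energy and of -2.7 kcal/mol in free energy: its correction is +1.7 kcal/mol. The entropy term alone comes to +1.3 kcal/mol: as many molecules leave as entered, and what changes is mostly vibration; zero-point energy and thermal enthalpy make up the other +0.4 kcal/mol of the correction. Whatever the class, over 14,077 computed steps in which one molecule becomes another, the largest with 26 non-hydrogen atoms, the correction has a median of 0.0 kcal/mol, and four in five lie between -1.7 kcal/mol and +2.8 kcal/mol; so a step of no known class is estimated by its electronic reaction energy unchanged, with 2.8 kcal/mol as the margin. Set apart as this class, 97 counted steps show a median correction of +1.8 kcal/mol, with +1.0 kcal/mol to +2.4 kcal/mol for four in five; this step's own correction lies inside that range. To estimate the reaction energy in free energy of a further step of this class, add 1.8 kcal/mol to its electronic reaction energy and allow 0.8 kcal/mol, that range's farthest reach from its median; both margins are on the correction between the two kinds of energy, neither on the level's own error. Worked on this step, the rule by the count of molecules keeps -4.4 kcal/mol; computed: -2.7 kcal/mol; 1.7 kcal/mol apart, inside the count's margin of 2.8 kcal/mol. By the class's median, -4.4 kcal/mol plus 1.8 kcal/mol, the estimate for this step is -2.6 kcal/mol: a gap of 0.1 kcal/mol to the computed -2.7 kcal/mol, inside the class's margin of 0.8 kcal/mol; the nearer estimate is the class's.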